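The ring of atoms in which the bonds change is the thing to pin down, and for that the step has to stand on the page: `C/[CH:1]=[CH:5]/[CH:9]=[CH2:2].FC(F)[CH:3]=[O:6]>>C[C@@H:1]1[CH:5]=[CH:9][CH2:2][O:6][C@@H:3]1C(F)F`. As drawn, from left to right, this step is a hetero-Diels-Alder reaction of a diene with a heterodienophile. Which atoms belong to that ring? From the diene come C1, C5, C9 and C2; from the other molecule come C3 and O6. C1 carries the methyl group and C3 the difluoromethyl group. At the saddle point these reacting atoms form a ring of six atoms, and its shape is endo, with the difluoromethyl group as the reference group. What must happen to the drawn bonds? Two bonds form, C1-C3 and C2-O6. C3-O6 drops to a single bond, C1-C5 drops to a single bond, C9-C2 drops to a single bond, and C5-C9 rises to a double bond.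

That much can be read off the drawing. The height of the barrier cannot, and a sceptic asks at which level any such height is meant. The saddle point and the minima on both sides were optimised at B3LYP-D3(BJ)/def2-SVP; the other levels are single points on those geometries. Three questions stay open. How high is the barrier at the geometry's own level? What is the reaction energy there? How far do the other levels differ?

The setting, unless another is named: electronic energy, B3LYP-D3(BJ)/def2-SVP, the gas phase, with a barrier measured from the separated molecules. For the barrier, the calculation arrives at a 13.8 kcal/mol barrier in electronic energy above the separated molecules at B3LYP-D3(BJ)/def2-SVP in the gas phase. The step as a whole comes with a -31.7 kcal/mol reaction energy in electronic energy between the separate, relaxed molecules of the two sides at B3LYP-D3(BJ)/def2-SVP in the gas phase.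

Next in line is M06-2X/6-31G(d). What barrier does this level give? On those geometries the calculation returns a 15.4 kcal/mol barrier in electronic energy above the separated molecules at M06-2X/6-31G(d)//B3LYP-D3(BJ)/def2-SVP in the gas phase. And the two sides of the step? Here the answer is a -39.3 kcal/mol reaction energy in electronic energy between the separate, relaxed molecules of the two sides at M06-2X/6-31G(d)//B3LYP-D3(BJ)/def2-SVP in the gas phase. What is the shift against the geometry's own level? Set against B3LYP-D3(BJ)/def2-SVP, M06-2X/6-31G(d)//B3LYP-D3(BJ)/def2-SVP raises the barrier, counted from the separated molecules, by 1.6 kcal/mol; both barriers are in electronic energy in the gas phase.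

There remains ωB97X-D/def2-SVP, and the same three things have to be known of it. On the same geometries the calculation yields a 17.3 kcal/mol barrier in electronic energy above the separated molecules at ωB97X-D/def2-SVP//B3LYP-D3(BJ)/def2-SVP in the gas phase. For the two sides of the step, the calculation has a -37.6 kcal/mol reaction energy in electronic energy between the separate, relaxed molecules of the two sides at ωB97X-D/def2-SVP//B3LYP-D3(BJ)/def2-SVP in the gas phase. And the shift? Set against B3LYP-D3(BJ)/def2-SVP, ωB97X-D/def2-SVP//B3LYP-D3(BJ)/def2-SVP raises the barrier, counted from the separated molecules, by 3.5 kcal/mol; both barriers are in electronic energy in the gas phase.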